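In `O1[C@@H]2[C@H]1[CH2:8][C@@H:1]2[OH:9]>>O1[C@@H]([CH:1]=[O:9])[C@H]1[CH3:8]`, a hydroxyl group sits on the reacting carbon C1, and one neighbour of C1 is the methylene carbon C8. A class here gathers steps in which the same bonds change; in this step a carbon-hydrogen bond forms, a carbon-carbon bond breaks, a hydrogen-oxygen bond breaks and a carbon-oxygen single bond becomes a double bond; its fellow members are steps that start from one molecule, from two public data sets, recomputed here. The class takes in which changing bonds share an atom and leaves out all else in a structure; in size the members go up to 10 non-hydrogen atoms.

What is the reactant, `[OH:9][C@H:1]1[CH2:8][C@H]2O[C@@H]12`? It has two fused rings: a four-membered carbon ring shares one carbon-carbon bond with an epoxide. C1 bears the hydroxyl group, made up of O9 and H9, along with one further hydrogen, and its other ring neighbour is an epoxide carbon. C8 bears two hydrogens and is bonded to the second epoxide carbon.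

Which bonds change between these atoms? C1-C8 breaks, and this opens the four-membered ring. O9-H9 breaks and C8-H9 forms, which places H9 on C8. O9-C1 rises to a double bond. At the saddle point, C1, O9, H9 and C8 form a ring of four atoms.

What is new in the product, `[CH3:8][C@H]1O[C@H]1[CH:1]=[O:9]`? It carries a formyl group and a methyl group, one on each epoxide carbon. C1 now bears O9 through a double bond, and C8 bears three hydrogens, the former H9 among them.

Both barriers count from the minimum at the reactant end of the path, at B3LYP-D3(BJ)/def2-SVP in the gas phase, with geometries and harmonic frequencies of that level; in this class one molecule passes through the saddle point. The energy that vibrations keep at absolute zero, the zero-point energy, differs between starting point and saddle point: that difference is added to the electronic barrier. This step's barrier is 77.2 kcal/mol in electronic energy and 72.0 kcal/mol with zero-point energy: a correction of -5.2 kcal/mol. 191 steps counted for the class: a median correction of -4.9 kcal/mol, four in five between -5.7 kcal/mol and -3.9 kcal/mol; this step's correction lies inside that range. A margin of 1.0 kcal/mol around the electronic barrier less 4.9 kcal/mol took in at least four in five of these steps: keep it for a further step. On this step the rule predicts 72.3 kcal/mol, the calculation finds 72.0 kcal/mol, 0.3 kcal/mol away, inside the margin.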